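Bonds to make and bonds to change in order, labels as in `N[C:1](=[O:9])/[CH:8]=[CH:2]/O>>N[C:1]1=[CH:8][CH:2](O)[O:9]1`. In this step a carbon-oxygen bond forms, a carbon-carbon single bond becomes a double bond, a carbon-carbon double bond becomes a single bond and a carbon-oxygen double bond becomes a single bond; the steps of its class, steps that start from one molecule, taken from a public data set and computed anew, all share this pattern of bonds between the same elements. For the class it counts which bonds change and which of them share an atom, nothing else in the molecule; no member has more than 9 non-hydrogen atoms.

The reactant `N[C:1](=[O:9])/[CH:8]=[CH:2]/O` is an open chain with a primary amide at one end and an enol at the other. C1 is the amide carbon: it carries the amino group and the carbonyl oxygen O9, and its third bond goes to C8. C8 bears one hydrogen and is double-bonded to C2. C2 bears one hydrogen and the hydroxyl group, and the double bond is drawn trans, with C1 and that hydroxyl group across it from each other. All the reacting atoms sit in this one molecule, with no partner involved. C2-O9 forms as a new bond. C2-C8 drops to a single bond. C1-C8 rises to a double bond. C1-O9 drops to a single bond. At the saddle point the reacting atoms form a ring of four atoms. The product `N[C:1]1=[CH:8][CH:2](O)[O:9]1` is a four-membered ring of three carbons and one oxygen. In it O9 is the ring oxygen linking C1 and C2, C1 bears the amino group on the ring double bond, and C2 is a saturated carbon bearing the hydroxyl group and a hydrogen.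

Both barriers are electronic energies in the gas phase, counted from the minimum at the reactant end of the path, on geometries from B3LYP-D3(BJ)/def2-SVP. The barrier of this step: 45.4 kcal/mol at M06-2X/def2-TZVP; 43.0 kcal/mol at ωB97M-V/def2-TZVP; the move, -2.4 kcal/mol. The 123 steps of its class computed alike show -2.5 kcal/mol in the median for that change, eight of ten between -3.0 kcal/mol and -2.0 kcal/mol: this step lies inside that span. For a next step computed alike expect the barrier at ωB97M-V/def2-TZVP within 0.5 kcal/mol of its barrier at M06-2X/def2-TZVP plus the class's median: of the steps counted, eight of ten or more bear that out. With nothing added this step's barriers at M06-2X/def2-TZVP and at ωB97M-V/def2-TZVP lie 2.4 kcal/mol apart; adding the median gives 42.9 kcal/mol and leaves 0.1 kcal/mol: within the allowance. This step belongs to the 123 steps counted.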